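`[Cl:2][C:6][Cl:1].CC(C)(c1cccc(F)c1)[C:7]#[CH:9]`

C6-C9 and C6-C7 are the new bonds in `[Cl:2][C:6][Cl:1].CC(C)(c1cccc(F)c1)[C:7]#[CH:9]>>CC(C)(c1cccc(F)c1)[C:7]1=[CH:9][C@@:6]1([Cl:2])[Cl:1]`, and no bond between two atoms is gone from the drawing. The step drawn here, read from left to right, is an addition of a singlet carbene to an alkyne (a cyclopropene forms).

The left side holds two separate molecules. The carbene `[Cl:2][C:6][Cl:1]` consists of C6 and its two neighbours, the chlorine atoms Cl1 and Cl2; C6 carries no hydrogen. The alkyne `[CH:9]#[C:7]C(C)(C)c1cccc(F)c1` has its triple bond between C7 and C9, at the end of the carbon chain. C9 is the terminal carbon and bears one hydrogen. C7 is attached to a carbon that holds two methyl groups and a phenyl ring, and that ring carries a fluorine atom meta to the point of attachment.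

The right side holds one molecule, `CC(C)([C:7]1=[CH:9][C:6]1([Cl:2])[Cl:1])c1cccc(F)c1`, and it contains a three-membered carbon ring with one double bond. The members of that ring are C6, C7 and C9. C6 now has four neighbours: Cl1, Cl2, C7 and C9. It is the ring carbon with two chlorine atoms and no double bond. C9-C7 is drawn triple on the left and double on the right, and it is the double bond of the ring. The substituents of the ring differ at each corner: two chlorine atoms at C6, the carbon with the methyl groups and the aryl ring at C7, and a hydrogen at C9.

Electronic energies in the gas phase are used throughout; only the level of the energy changes: the geometries are those of B3LYP-D3(BJ)/def2-SVP; by reaction energy is meant the difference between the separate, relaxed molecules of the two sides. From B3LYP-D3(BJ)/def2-SVP to ωB97M-V/def2-TZVP this step's reaction energy goes from -74.5 kcal/mol to -68.3 kcal/mol, a shift of +6.2 kcal/mol. Within the class, over 239 counted steps, the shift has a median of +6.1 kcal/mol, eight of ten from +5.0 kcal/mol to +7.3 kcal/mol; this step is among those counted and lies inside that span. For a further step in this class, the reaction energy at ωB97M-V/def2-TZVP is estimated as the one at B3LYP-D3(BJ)/def2-SVP plus 6.1 kcal/mol; the margin is 1.2 kcal/mol, as far as that span reaches from the median; the margin is on the shift between the two levels alone, not on how accurate either level is. For this step the rule yields -74.5 kcal/mol plus 6.1 kcal/mol, that is -68.4 kcal/mol; the value computed at ωB97M-V/def2-TZVP is -68.3 kcal/mol, 0.1 kcal/mol away, inside the margin.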